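How high is the barrier for this step? I have no figure yet, and I begin with the drawing.

`[CuH:3]<-1<-2(<-[P](CC[P]1(C)C)(C)C)<-[CH:2](=[CH2:4]2)Cn1c(=O)n(-c2cccc(C)n2)c2ncccc12>>[Cu:3]<-1(<-[P](CC[P]1(C)C)(C)C)[CH2:4][CH2:2]Cn1c2cccnc2n(-c2cccc(n2)C)c1=O`

What sits on the metal? I find one copper centre, Cu3. The ligands on Cu3 at the start include bis(dimethylphosphino)ethane. Both phosphorus atoms of that ligand hold Cu3, and with their ethane bridge they close a five-membered ring. Cu3 also carries H3, a lone hydrogen on the metal. The last partner is the alkene C2-C4, held side-on. C4 is the end carbon, a methylene unit. C2 is the inner carbon, and it carries one hydrogen and a methylene linker. That linker ends on a ring nitrogen of a fused system, a five-membered ring with a carbonyl joined to a six-membered aromatic ring. The second nitrogen of the five-membered ring carries a methyl-substituted aromatic ring that holds one nitrogen. None of these rings touches Cu3.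

Which atoms move? What happens here is the shift of a hydride from copper to the inner carbon of a bound alkene. In the drawing C2-H3 forms, and Cu3-H3 and Cu3-C2 break. OrbMol v2 (a neural network potential) provided energies and structures; the potential was trained to reproduce ωB97M-V/def2-TZVPD, and geometries and energies carry a correction from a small network, which learned at that level from related steps but from none that leave copper on the end carbon. I now have the frame, and the drawing still leaves me some questions. Which way does the addition run? The drawing fixed the direction of addition, the calculation did not find it, and the direction with Cu3 on C2 is not covered here. Does another group of the molecule compete for the hydride? Whether the hydride would take another group of the molecule first was not examined. What is the spin state? The complex was taken as a singlet at all three points.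

Now I turn to the shape, one distance at a time. In the reactant form Cu3-H3 is 1.59 Å, at the transition state 1.62 Å. Cu3-C2 moves from 2.15 Å in the reactant form to 2.10 Å in the transition state. C2-H3 measures 1.61 Å at the transition state. C2-C4 goes from 1.36 Å in the reactant form to 1.43 Å in the transition state. No bond lengths are quoted for the end, as too few were checked.

Now I come back to my opening question. Barriers count from the first minimum, as gas-phase electronic energy. The step carries an 11.4 kcal/mol barrier. One starting conformer stands behind the barrier. Counted from the start, the final form is 16.6 kcal/mol lower. What do these energies leave out? Electronic energies contain no zero-point energy, while a hydrogen moves in this step. What lies around this step? Just this one step of the cycle was calculated.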